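Five atoms make up the ring at the saddle point of this step, and the reaction as drawn names them: `N#C[C:1]#[N+:7][O-:8].C/[CH:6]=[CH:9]\Cl>>C[C@@H:6]1[C:1](C#N)=[N:7][O:8][C@@H:9]1Cl`. They are C1, N7 and O8 of the nitrile oxide and C6 and C9 of the alkene.

What does each partner bring to that ring? The nitrile oxide `N#C[C:1]#[N+:7][O-:8]` is an open chain as drawn: a cyano group on C1, a triple bond C1-N7, and O8 on N7. N7 carries a formal plus charge and O8 a formal minus charge. C1 and O8 are the two ends of this stretch of three atoms. The alkene `C/[CH:6]=[CH:9]\Cl` brings its double bond C6-C9. C6 bears the methyl group, C9 bears the chlorine, and these two groups stand on the same side of the double bond as drawn.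

Which end of the chain meets which carbon? The product `C[C@@H:6]1[C:1](C#N)=[N:7][O:8][C@@H:9]1Cl` answers from its connections. C1 is bonded to C6, the carbon with the methyl group, and O8 is bonded to C9, the carbon with the chlorine. Two bonds form, C1-C6 and O8-C9.

What becomes of the bonds already present? C6-C9 drops to a single bond. C1-N7 is a double bond in the product as drawn, and N7 and O8 carry no formal charge there. No hydrogen moves, and the triple bond of the cyano group stands on both sides of the reaction.

What does the product look like? It is an isoxazoline, a five-membered ring that runs from O8 to N7, then C1, C6 and C9, and closes back on O8. The cyano group stays on C1, the methyl group on C6 and the chlorine on C9, next to O8. C6 and C9 are stereocentres in the product as drawn.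

Energies are electronic, at B3LYP-D3(BJ)/def2-SVP; the barrier is counted from the complex of the two partners; each number in a solvent rests on single points at the gas-phase geometries and is set against the gas phase; 0.5 kcal/mol or less counts as about the same. For the closure of this ring the calculation gives a barrier of 16.4 kcal/mol in the gas phase.

In the conductor-like model acetonitrile lowers the barrier by 0.5 kcal/mol and toluene lowers it by 0.3 kcal/mol: both count as about the same as in the gas phase. In SMD acetonitrile lowers the barrier by 0.5 kcal/mol and toluene raises it by 0.3 kcal/mol: both count as about the same as in the gas phase. Between the conductor-like model and SMD the barrier differs most for toluene: by 0.6 kcal/mol, SMD's being the higher.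

Charges are IAO charges. The labelled atoms are C1, N7 and O8 of the nitrile oxide and C6 and C9 of the alkene, and at them C1-C6 and O8-C9 form, C6-C9 drops to a single bond, and C1-N7 is triple in the reactant and double in the product as drawn. At the transition state the labelled atoms bear 0.16 e less charge, signs aside, than at the reactant end of the path. In every 100 steps computed alike whose labelled atoms bear over 0.10 e less charge, signs aside, at the transition state, acetonitrile in the conductor-like model lowers the barrier in 31, raises it in 32 and leaves it about the same in 37: this step belongs to the 37 with about the same barrier; in SMD acetonitrile leaves this step's barrier about the same.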